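Which bonds have to be made and broken in `C#[C:7][CH:6](C[C:3](C)=[O:4])[OH:8]>>C#[C:7][C:3](C)(C[CH:6]=[O:8])[OH:4]`? A carbon-carbon bond forms, a hydrogen-oxygen bond forms, a carbon-carbon bond breaks, a hydrogen-oxygen bond breaks, a carbon-oxygen single bond becomes a double bond and a carbon-oxygen double bond becomes a single bond: this pattern the step shares with the other members of its class, steps that start from one molecule, all from two public data sets, all recomputed alike. In the steps of one class the same bonds change and the same ones share an atom; the members have at most 10 non-hydrogen atoms. Now put the labels on those changes. C3-C7 forms and O4-H8 forms, C6-C7 breaks and O8-H8 breaks, C6-O8 rises to a double bond and C3-O4 drops to a single bond. What do you have at the start? You have an open chain, a hydroxy ketone. At one end stands the ethynyl group, and its inner carbon, C7, is bonded to C6. C6 carries one hydrogen and the hydroxyl group made up of O8 and H8, and a methylene group links it to C3. C3 is the ketone carbon: it carries a methyl group and a double bond to O4. What do the reacting atoms make at the saddle point? There H8, O8, C6, C7, C3 and O4 form a ring of six atoms. And what is new in the product? C3 is now a tertiary alcohol carbon, bearing the ethynyl group and the hydroxyl group made up of O4 and the former H8, and C6 is an aldehyde carbon with its double bond to O8. Both barriers are electronic energies in the gas phase, counted from the minimum at the reactant end of the path, on geometries from B3LYP-D3(BJ)/def2-SVP. This step's barrier reads 58.7 kcal/mol at B3LYP/def2-SVP and 57.8 kcal/mol at B3LYP-D3(BJ)/def2-SVP, a move by -0.9 kcal/mol. Of its class 178 steps are computed alike: for them that move has a median of -0.9 kcal/mol, and eight of ten lie between -1.9 kcal/mol and 0.0 kcal/mol: this step lies inside that span. Here the allowance outweighs the class's median move, -0.9 kcal/mol; the barrier at B3LYP-D3(BJ)/def2-SVP of a next step computed alike is estimated by its barrier at B3LYP/def2-SVP with the class's median added, give or take 1.0 kcal/mol: the sum lay that near in eight of ten or more of the steps counted. Taken as it is, this step's barrier at B3LYP/def2-SVP misses the one at B3LYP-D3(BJ)/def2-SVP by 0.9 kcal/mol; once the median is added the distance is 0.0 kcal/mol (the sum: 57.8 kcal/mol): within the allowance. This step belongs to the 178 steps counted.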